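Could you walk me through this step, `[H]/N=[C:2](C)\[CH:5]=[C:4](\N)[O:3]C>>[H]/N=[C:2](/C)[O:3]C.N[C:4]#[CH:5]`: how high is its barrier, and what does its transition state look like?

Let us begin with what the forecaster had. It could see the structures, the bonds that change, the level, the medium and the question asked. It could see no number of the calculation.

So read the structures as it could. In `[H]/N=[C:2](C)\[CH:5]=[C:4](\N)[O:3]C`, C2 carries a methyl group and the imine nitrogen and is joined to C5. C5 is double-bonded to C4, and C4 carries the amino group and the methoxy oxygen O3. The products are `[H]/N=[C:2](/C)[O:3]C` and `[CH:5]#[C:4]N`. Comparing the two sides, C2-O3 forms, and C2-C5 and C4-O3 break. The double bond between C4 and C5 in the drawing is a triple bond in the second product. The atoms C2, C5, C4 and O3 make up a ring of four atoms at the transition state.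

Now the forecaster's reasoning. The forecaster reasoned that a shift of the oxygen through four centers was orbitally disfavored. It reasoned that the alkyne was a poor sink next to the conjugated starting material. The forecaster expected the step to run uphill. The forecaster thought that the four-center arrangement and that climb would both push the barrier up. It thought that the amino group on C4 and the imine nitrogen on C2 would shave the barrier somewhat. The forecaster concluded that the transition state would resemble the products and lie late. The C2-C5 bond would be stretched beyond a single bond, and it would still be unsevered. The C4-O3 bond should also be stretched, and the forecaster pictured the oxygen as mostly gone from C4. The new carbon-oxygen bond should be largely formed.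

Now to the calculation. It locates a transition state with a single imaginary frequency of 450i cm-1, and the path runs in one stage.

Take the bonds one at a time. On the carbon side, the structures have a C2-C5 distance of 1.47 Å at the reactant end of the path and a C2-C5 distance of 1.58 Å at the transition state. The forecast of 2.05 Å for C2-C5 came out 0.47 Å too long.

For the oxygen and C4, the structures have a C4-O3 distance of 1.36 Å at the reactant end of the path and a C4-O3 distance of 2.21 Å at the transition state. The forecast of 1.90 Å for C4-O3 came out 0.31 Å too short.

The new bond has a C2-O3 distance of 1.65 Å on its way to a C2-O3 distance of 1.37 Å at the product end of the path.

Next come the energies. For these, unless something else is named, an energy here is an electronic energy at M06-2X/def2-TZVP on geometries from B3LYP-D3(BJ)/def2-SVP in the gas phase, and a barrier is counted from the minimum at the reactant end of the path. The balance of the step is a reaction energy of 29.2 kcal/mol in electronic energy between the minima at the two ends of the path at M06-2X/def2-TZVP//B3LYP-D3(BJ)/def2-SVP in the gas phase. The saddle point stands at an 88.9 kcal/mol barrier in electronic energy above the minimum at the reactant end of the path at M06-2X/def2-TZVP//B3LYP-D3(BJ)/def2-SVP in the gas phase. The blind forecast of 55.0 kcal/mol for the barrier in electronic energy above the minimum at the reactant end of the path at M06-2X/def2-TZVP//B3LYP-D3(BJ)/def2-SVP in the gas phase came out 33.9 kcal/mol too low.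

What remains is the look of the transition state. Bond orders tell how far each bond has come, and the charges are IAO charges and the bond orders are of Wiberg's kind, in the IAO basis, at B3LYP-D3(BJ)/def2-SVP. On O3, the structures have a charge of -0.35 e on O3 at the reactant end of the path and a charge of -0.49 e on O3 at the transition state. On C2, they have a charge of 0.18 e on C2 at the reactant end of the path and a charge of 0.32 e on C2 at the transition state. The saddle point carries a bond order of 0.61 for C2-O3 and a bond order of 1.94 for C4-C5. The bond order of C4-O3 at the transition state, 0.17, is smaller than that of C2-C5, 0.81.

Put as progress, C2-O3 has made 59% of its change in bond order at the transition state. Of the bond on the carbon side, C2-C5 has made 25% of its change in bond order. For the oxygen's bond to C4, C4-O3 has made 84% of its change in bond order. On average the three forming and breaking bonds stand at 56% of their change in bond order. The blind forecast that the transition state would be late does not hold: the transition state is central.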